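Question: in the step `C=[C:8]=[CH:3][C:2](C)(C)[C:5](C)=O>>C=[C:8]1[C@@H:3]([C:5](C)=O)[C:2]1(C)C`, which bonds change, how high is the barrier in two kinds of calculation, and where does this step stand in its class? By its class are meant the steps of two public data sets, computed anew, that share its pattern of bonds formed, broken and changed in order between the same elements.

Two methyl groups and an acetyl group sit on C2, next to the end of an allene. C2 is a quaternary carbon, bonded to C3, to C5 and to the two methyl carbons, and it bears no hydrogen. C5 is the carbonyl carbon of the acetyl group: it carries the oxygen by a double bond and one methyl group, and its remaining bond runs to C2. The reactant is therefore a ketone with the allene attached to the carbon beside the carbonyl group. C3 bears one hydrogen and is double-bonded to C8. C8 is the central carbon of the allene, double-bonded to C3 and to an unlabelled methylene carbon. C2 lies one atom away from C8, with C3 between them, and C3 lies one atom away from C5, with C2 between them.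

Two bonds form in the step: C2-C8 and C5-C3. One bond breaks: C2-C5. C3-C8 drops to a single bond. The C2-C3 bond stands on neither side of this account of change, and the double bond from C8 to the methylene carbon is drawn in both structures. At the saddle point the reacting atoms C2, C3, C5 and C8 form a ring of four atoms.

New in the product is a three-membered carbon ring of C2, C3 and C8, with the methylene group outside the ring on C8. C3 now bears the acetyl group and its hydrogen and is drawn as a stereocentre.

Gas phase, electronic energies, barriers from the minimum at the reactant end of the path; the geometries come from B3LYP-D3(BJ)/def2-SVP. This step's barrier reads 76.3 kcal/mol at M06-2X/def2-TZVP and 78.0 kcal/mol at ωB97M-V/def2-TZVP, a move by +1.7 kcal/mol. Over 256 steps of the class, computed alike, that change has a median of +0.8 kcal/mol; its middle eight tenths run from -0.4 kcal/mol to +2.1 kcal/mol: this step lies inside that span. For a next step of this class computed alike: add the class's median to the barrier at M06-2X/def2-TZVP and allow for 1.3 kcal/mol: in eight of ten or more of these steps the sum lay that near the barrier at ωB97M-V/def2-TZVP. For this step the sum is 77.1 kcal/mol and the barrier at ωB97M-V/def2-TZVP 78.0 kcal/mol: 0.9 kcal/mol apart, within the allowance; taken as it is, the barrier at M06-2X/def2-TZVP misses that at ωB97M-V/def2-TZVP by 1.7 kcal/mol; this step is one of the 256 steps counted.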